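In `C[C:3]1=[CH:4][CH:2]=[C:11](C2OCCO2)[CH2:12][CH2:1]1.Cl[C:8]#[CH:13]>>C[c:3]1[cH:4][cH:2][c:11](C2OCCO2)[cH:12][cH:1]1.Cl[CH:8]=[CH2:13]`, a methyl group stands on C3, next to the ring carbon C1, and a dioxolane ring is attached at C11, next to the ring carbon C12; on the alkyne, C8 bears chlorine and C13 bears hydrogen. As drawn, from left to right, this step is a transfer of two hydrogens from a cyclohexadiene to an alkyne, drawn as one step. The cyclohexadiene is a six-membered carbon ring. Its double bonds are C3-C4 and C2-C11, joined by the single bond C4-C2, and its two methylene carbons, C1 and C12, are bonded to each other. The dioxolane is a five-membered ring of two oxygens and three carbons, and the carbon bonded to both oxygens is the one attached to the cyclohexadiene. The partner is chloroethyne, a two-carbon alkyne with the triple bond C13-C8. On the product side stand a benzene ring, whose methyl and dioxolane substituents are para to one another, and chloroethene, with two hydrogens on C13 and one on C8. H1 passes from C1 to the chlorine-bearing C8: C1-H1 breaks and the new bond H1-C8 forms. H12 passes from C12 to C13: H12-C12 breaks and the new bond H12-C13 forms. C13-C8 drops to a double bond. In the ring, C12-C1, C12-C11, C1-C3 and C4-C2, drawn single in the cyclohexadiene, gain double-bond character, and C3-C4 and C2-C11 change from drawn double bonds to bonds of the benzene ring. Both levels are run on one set of geometries, from B3LYP-D3(BJ)/def2-SVP; reaction energies are differences between the separate, relaxed molecules of the two sides; the energies are electronic, in the gas phase. From B3LYP-D3(BJ)/def2-SVP to ωB97M-V/def2-TZVP this step's reaction energy goes from -58.0 kcal/mol to -54.4 kcal/mol, a shift of +3.6 kcal/mol. Among the 46 steps counted for this class, the shift has a median of +4.2 kcal/mol, eight of ten from +3.3 kcal/mol to +5.3 kcal/mol; this step is among those counted and lies inside that span. For a further step in this class, its reaction energy at B3LYP-D3(BJ)/def2-SVP plus 4.2 kcal/mol stands for the one at ωB97M-V/def2-TZVP, give or take 1.1 kcal/mol, that span's farthest reach from its median; such a margin covers the move from one level to the other and says nothing of the error left at the second. This step by the rule: -58.0 kcal/mol plus 4.2 kcal/mol comes to -53.8 kcal/mol; at ωB97M-V/def2-TZVP the calculation gives -54.4 kcal/mol, a gap of 0.6 kcal/mol, inside the margin; the rule aside, 3.6 kcal/mol separates the value at B3LYP-D3(BJ)/def2-SVP from the value at ωB97M-V/def2-TZVP.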